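`CCN[C:7](=O)[O:3][CH3:2]`

Both reactions share the same core. A methyl ester oxygen, O3, links the carbonyl carbon C7 to the methyl carbon C2, and H2 is one of the hydrogens on C2. In each case C7-H2 forms, C2-H2 breaks and C7-O3 breaks, which gives a formyl compound and formaldehyde. The four reacting atoms make a ring of four atoms at the saddle point. Written with labels, the ethylamino member is `CCN[C:7](=O)[O:3][CH3:2]>>CCN[CH:7]=O.[O:3]=[CH2:2]` and the (methylamino)methyl member is `CNC[C:7](=O)[O:3][CH3:2]>>CNC[CH:7]=O.[O:3]=[CH2:2]`.

What changes is the group on C7, an atom that both takes up a bond and gives one up. In `CCN[C:7](=O)[O:3][CH3:2]` nitrogen is bonded directly to C7. In `CNC[C:7](=O)[O:3][CH3:2]` a methylene group stands between nitrogen and C7. The two reactants have the same atoms, arranged differently at this one position. How high is each barrier? How long is each changing bond at the saddle point, and what charge sits on C7 and O3?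

A word on conventions comes before any energy: unless something else is named, an energy here is an electronic energy at ωB97X-D3/def2-TZVP in the gas phase, and a barrier is counted from the reactant as the data set optimised it. The energies at ωB97X-D3/def2-TZVP are those of the data set of Grambow, Pattanaik and Green; the set checked for each saddle point that the motion of the imaginary mode fits the bonds that change and reports no path followed down from any of them; bond orders, charges and any energy named at B3LYP-D3(BJ)/def2-SVP are ours, on the data set's geometries. On the barriers, going from the ethylamino member to the (methylamino)methyl member lowers the barrier in electronic energy at ωB97X-D3/def2-TZVP in the gas phase (above the reactant as the data set optimised it) by 13.3 kcal/mol, from 94.5 kcal/mol to 81.2 kcal/mol.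

Now the two saddle points, beginning at C7, where the change was made. The bond to the leaving oxygen is the one to ask about at once: C7-O3 at the transition state of the (methylamino)methyl member, 1.89 Å, is shorter than that bond at the transition state of the ethylamino member, 1.94 Å. For what comes next, by bond order is meant the Wiberg bond order in the IAO basis, by charge the IAO charge, at B3LYP-D3(BJ)/def2-SVP on the data set's geometries. Within the ethylamino member, at the transition state of the ethylamino member, C7-O3 is further along than C7-H2, and C7-O3 is further along than C2-H2 at the transition state of the ethylamino member. For the other member the calculation says that C7-O3 is further along than C7-H2 at the transition state of the (methylamino)methyl member. As to position, the transition state is central in both members.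

Next is the new bond from C7 to the hydrogen: C7-H2 at the transition state of the ethylamino member, 1.40 Å, is longer than that bond at the transition state of the (methylamino)methyl member, 1.33 Å. Where does H2 sit between its two carbons? In one case C2-H2 at the transition state of the ethylamino member, 1.30 Å, is shorter than C7-H2, 1.40 Å. In the other C2-H2 at the transition state of the (methylamino)methyl member, 1.40 Å, is longer than C7-H2, 1.33 Å.

Then the charges. At the carbonyl carbon, the charge on C7 at the transition state of the ethylamino member, 0.52 e, is more positive than that at the transition state of the (methylamino)methyl member, 0.38 e. At the ester oxygen, the charge on O3 at the transition state of the (methylamino)methyl member, -0.51 e, is more positive than that at the transition state of the ethylamino member, -0.59 e. For the remaining ring atoms, the two members are about the same in the charge on H2 and the charge on C2, all at the transition state.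

The product sides differ as well: the reaction energy in electronic energy at ωB97X-D3/def2-TZVP in the gas phase (between the two sides as the data set optimised them) for the (methylamino)methyl member, 33.5 kcal/mol, is higher than that for the ethylamino member, 26.2 kcal/mol.

That leaves the bond from the methyl carbon to the hydrogen. How does its length at the transition state go with the barrier?

In this pair the lower barrier in electronic energy at ωB97X-D3/def2-TZVP in the gas phase goes with the longer C2-H2 distance at the transition state.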